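Looking at `O=S(=O)(c1ccccc1)[C:3]([CH:6]=[CH2:2])=[CH2:8].FC[CH:4]=[O:5]>>O=S(=O)(c1ccccc1)[C:3]1=[CH:6][CH2:2][O:5][C@@H:4](CF)[CH2:8]1`, the forecaster thought that the carbonyl carbon C4 should be the electrophilic end of the aldehyde. As drawn, from left to right, this step is a hetero-Diels-Alder reaction of a diene with a heterodienophile. Partner A is `[CH2:2]=[CH:6][C:3](=[CH2:8])S(=O)(=O)c1ccccc1`, which bears C2, C3, C6 and C8, and partner B is `[O:5]=[CH:4]CF`, which bears C4 and O5.

Now read the drawing with me. You have a chain of four carbons in partner A, C8, C3, C6 and C2, with the phenylsulfonyl group on C3, and partner B brings C4 and O5. C8-C4 forms, C2-O5 forms, C3-C6 rises to a double bond, and C8-C3, C6-C2 and C4-O5 each drop to a single bond. What comes out? A six-membered ring, with the fluoromethyl group on C4 and the sulfonyl group on C3.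

What did the forecaster make of these groups? It reasoned that the fluoromethyl group should pull electrons from C4 and sharpen that electrophilic end. The forecaster expected C8 to supply the electrons. It thought the two new bonds should form to very different extents. The forecaster argued that the oxygen end of partner B should develop only weakly, so C8-C4 should be clearly shorter than C2-O5. How high should the climb be? The forecaster reasoned that the phenylsulfonyl group next to C8 should weaken that terminus as a source of electrons and raise the barrier somewhat. It also reasoned that the group should spread developing charge, which would soften the cost. And the overall look of the transition state? The forecaster judged that it should be central. Hold those expectations in your head while we turn to the calculation.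

Start with the frontier orbitals, which you can place on one scale. Partner A has the HOMO of partner A at -7.2 eV at B3LYP-D3(BJ)/def2-SVP and the LUMO of partner A at -1.8 eV at B3LYP-D3(BJ)/def2-SVP. Partner B has the HOMO of partner B at -7.5 eV at B3LYP-D3(BJ)/def2-SVP and the LUMO of partner B at -1.3 eV at B3LYP-D3(BJ)/def2-SVP. Which pairing is the narrower? The gap from the HOMO of partner A to the LUMO of partner B at B3LYP-D3(BJ)/def2-SVP, 5.9 eV, and the gap from the HOMO of partner B to the LUMO of partner A at B3LYP-D3(BJ)/def2-SVP, 5.7 eV, are about the same.

Move on to the transition state itself. It carries a single imaginary frequency of 522i cm-1, and the path has a single stage. C8-C4 makes up 57% of the stretching of the two forming bonds in the imaginary mode, and C2-O5 makes up 43% of the stretching of the two forming bonds in the imaginary mode.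

What do the new bonds measure? You find C8-C4 measuring 1.53 Å at the product end of the path and C8-C4 measuring 2.09 Å at the transition state. The forecast of 2.05 Å for C8-C4 turned out 0.04 Å too short, which counts as a hit. The oxygen side comes next, with C2-O5 measuring 1.41 Å at the product end of the path and C2-O5 measuring 2.03 Å at the transition state. On this side, the forecast of 2.35 Å for C2-O5 turned out 0.32 Å too long. The guess that C8-C4 would be clearly shorter than C2-O5 did not hold: at the transition state C8-C4 is slightly the longer.

Now to bond orders, and a word on terms: by bond order is meant the Wiberg bond order in the IAO basis, by charge the IAO charge, at B3LYP-D3(BJ)/def2-SVP. How far have the bonds come? Here you have C8-C4 with a bond order of 0.43 at the transition state and C2-O5 with a bond order of 0.36. In partner A you read C3-C6 with a bond order of 1.40, C8-C3 with a bond order of 1.42 and C6-C2 with a bond order of 1.46. In partner B you read C4-O5 with a bond order of 1.46. C8-C4 has made 44% of its change in bond order, and C2-O5 has made 37% of its change in bond order. The new bonds have formed to more similar extents than the forecaster expected. On average the two forming bonds stand at 40% of their change in bond order. The blind forecast that the transition state would be central holds: this is a central transition state.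

Two atoms of the new carbon-oxygen bond remain to be read. For the terminus of partner A you have a charge of -0.25 e on C2 at the reactant end of the path and a charge of -0.12 e on C2 at the transition state. For the oxygen of partner B you have a charge of -0.37 e on O5 at the reactant end of the path and a charge of -0.43 e on O5 at the transition state.

What is left is the energy. For the energies, the setting, unless another is named: electronic energy, B3LYP-D3(BJ)/def2-TZVP//B3LYP-D3(BJ)/def2-SVP, the gas phase, with a barrier measured from the separated molecules. The step comes with a reaction energy that comes to -27.5 kcal/mol between the separate, relaxed molecules of the two sides, in electronic energy at B3LYP-D3(BJ)/def2-TZVP//B3LYP-D3(BJ)/def2-SVP in the gas phase. And how high is the climb? The calculation gives a barrier of 19.2 kcal/mol above the separated molecules, in electronic energy at B3LYP-D3(BJ)/def2-TZVP//B3LYP-D3(BJ)/def2-SVP in the gas phase. The blind forecast of 25.0 kcal/mol for the barrier in electronic energy above the separated molecules at B3LYP-D3(BJ)/def2-TZVP//B3LYP-D3(BJ)/def2-SVP in the gas phase turned out 5.8 kcal/mol too high. B3LYP-D3(BJ)/def2-TZVP puts this step's reaction energy too high: on the same geometries ωB97M-V/def2-TZVP gives -34.6 kcal/mol.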